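`F[C:3]([CH:9]=[CH2:1])=[CH2:7].CN(C)C(=O)[CH:8]=[CH2:5]>>CN(C)C(=O)[C@@H:8]1[CH2:7][C:3](F)=[CH:9][CH2:1][CH2:5]1`

`F[C:3]([CH:9]=[CH2:1])=[CH2:7].O=[N+]([O-])[CH:8]=[CH2:5]>>O=[N+]([O-])[C@@H:8]1[CH2:7][C:3](F)=[CH:9][CH2:1][CH2:5]1`

One class holds both reactions shown: taken from left to right as drawn, either one is a Diels-Alder reaction.

The dimethylcarbamoyl member and the nitro member share one left-hand molecule, the fluorinated diene `F[C:3]([CH:9]=[CH2:1])=[CH2:7]`, in which C3 carries the fluorine and the double bonds are C3-C7 and C1-C9. Its partner on the left-hand side is in each case a substituted alkene with the double bond C5-C8: `CN(C)C(=O)[CH:8]=[CH2:5]` in the dimethylcarbamoyl member, `O=[N+]([O-])[CH:8]=[CH2:5]` in the nitro member. The right-hand side of each reaction is one molecule with a ring of six carbon atoms, C1, C5, C8, C7, C3 and C9: `CN(C)C(=O)[C@@H:8]1[CH2:7][C:3](F)=[CH:9][CH2:1][CH2:5]1` for the dimethylcarbamoyl member and `O=[N+]([O-])[C@@H:8]1[CH2:7][C:3](F)=[CH:9][CH2:1][CH2:5]1` for the nitro member. Two bonds are new on that side, C1-C5 and C7-C8. No link between two atoms is gone entirely. Each of C3-C7, C1-C9 and C5-C8 drops to a single bond, and C9-C3 rises to a double bond. The one group that is changed is the substituent on C8: a dimethylcarbamoyl group, bound through its carbonyl carbon, in the dimethylcarbamoyl member, and a nitro group, bound through its nitrogen, in the nitro member. On both sides of each reaction that group stands on C8, an atom whose bonds change: C8 is one end of C5-C8 and of the new bond C7-C8.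

Lower means more negative or less positive, and a lower member is named only where the two differ by more than 1.0 kcal/mol; the four reaction energies are electronic energies, computed for the gas phase; the four numbers rest on the structures optimised at B3LYP-D3(BJ)/def2-SVP; both reaction energies are defined alike: the difference between the separate, relaxed molecules of the two sides, with the left-hand side subtracted.

At M06-2X/def2-TZVP the reaction energy of the dimethylcarbamoyl member is -46.4 kcal/mol and that of the nitro member -48.7 kcal/mol; the difference comes to 2.3 kcal/mol, and the lower value belongs to the nitro member.

At ωB97M-V/def2-TZVP, -48.1 kcal/mol is computed as the reaction energy of the dimethylcarbamoyl member, -50.2 kcal/mol as that of the nitro member, so that the nitro member lies 2.1 kcal/mol lower.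

The difference, the nitro member's reaction energy less the dimethylcarbamoyl member's, is itself a reaction energy: that of a formal exchange, the nitro member's reaction run forwards and the dimethylcarbamoyl member's run backwards.

On going from M06-2X/def2-TZVP to ωB97M-V/def2-TZVP the reaction energy of the dimethylcarbamoyl member shifts by -1.7 kcal/mol, the one of the nitro member by -1.5 kcal/mol; the difference was -2.3 kcal/mol and becomes -2.1 kcal/mol: a change of 0.2 kcal/mol.

In this class, where 4,009 pairs of 4,235 reactions are counted, by size, reaction energies shift by 2.5 kcal/mol in the median and differences change by 0.2 kcal/mol; eight in ten differences change by no more than 0.4 kcal/mol; of 2,402 pairs with a lower member at M06-2X/def2-TZVP, that member is still the lower at ωB97M-V/def2-TZVP in 2,297, the other one in none, and the call is too close in 105; this pair was itself counted for the class.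

For a pair of the class that was not counted, no correction is applied: the difference at M06-2X/def2-TZVP is taken over at ωB97M-V/def2-TZVP, and eight times out of ten that misses by 0.4 kcal/mol or less; the lower member stays the lower in 2,297 of 2,402 pairs that can be ranked; for a single reaction energy the median shift is 2.5 kcal/mol: at least twice a difference's 0.2 kcal/mol; agreement between the two settings is counted; the accuracy of either level is a separate matter.

Held against that rule, this pair's difference changes by 0.2 kcal/mol, within the rule's 0.4 kcal/mol; at M06-2X/def2-TZVP as at ωB97M-V/def2-TZVP, the lower reaction energy belongs to the nitro member.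

How often such an estimate holds was counted on some computed cases of the class; for further cases it may hold less often.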